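In `Fc1cccc(/[CH:4]=[CH:9]\[CH2:8][N:1]=[N+:2]=[N-:7])c1>>Fc1cccc([C@@H:4]([N:7]=[N+:2]=[N-:1])[CH:9]=[CH2:8])c1`, C4 bears a hydrogen and a meta-fluorophenyl ring and is joined by a double bond to C9, which bears one hydrogen. C8 is a methylene carbon that links C9 to the azide chain, N1 being the nitrogen on carbon, N2 the central nitrogen and N7 the terminal one. The step drawn here, read from left to right, is a [3,3]-sigmatropic shift of an allylic azide (Winstein rearrangement). N7-C4 forms at the ring-bearing carbon, and N1-C8 breaks at the methylene carbon. C8-C9 rises to a double bond, and C9-C4 drops to a single bond. Two questions are open from the drawing alone. How long are the forming and breaking bonds at the transition state, and which of them has come further there? The optimised saddle point has 2.15 Å for N7-C4 and 2.17 Å for N1-C8 at the transition state. The path starts with an N1-C8 distance of 1.48 Å at the reactant end of the path and closes with an N7-C4 distance of 1.49 Å at the product end of the path. Charges are IAO charges and bond orders are Wiberg bond orders in the IAO basis, at B3LYP-D3(BJ)/def2-SVP. The saddle point carries an N7-C4 bond order of 0.33 at the transition state and an N1-C8 bond order of 0.32. In terms of progress, N1-C8 has made 66% of its change in bond order, and N7-C4 has made 35% of its change in bond order. Along the path N1-C8 changes before N7-C4. On average the two forming and breaking bonds stand at 51% of their change in bond order at the transition state, and the transition state is central. The path runs in one stage, with a synchronicity of 0.70 at the transition state. Where does charge collect as the terminal nitrogen meets the ring-bearing carbon? The calculation has N7 with a charge of -0.19 e at the reactant end of the path and N7 with a charge of -0.32 e at the transition state. On the other side of the new contact stand C4 with a charge of -0.14 e at the reactant end of the path and C4 with a charge of -0.03 e at the transition state. How high is the barrier, and where does the step end? For the energies of this step, what follows is free energy (low modes after Grimme, 1 atm) at PBE0-D3(BJ)/def2-SVP on geometries from B3LYP-D3(BJ)/def2-SVP in the gas phase wherever nothing else is named, with each barrier counted from the minimum at the reactant end of the path. The climb comes out as a 28.9 kcal/mol barrier above the minimum at the reactant end of the path, in free energy (low modes after Grimme, 1 atm) at PBE0-D3(BJ)/def2-SVP//B3LYP-D3(BJ)/def2-SVP in the gas phase. The step closes with a reaction energy of 3.1 kcal/mol between the minima at the two ends of the path, in free energy (low modes after Grimme, 1 atm) at PBE0-D3(BJ)/def2-SVP//B3LYP-D3(BJ)/def2-SVP in the gas phase.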